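Which bonds are made and which are altered in the step `Cl[C:9]1=[CH:7][CH:3]=[CH:8]C1.FC(F)(F)[CH:1]=[O:2]>>FC(F)(F)[C@H:1]1[C@@H:8]2C[C@@:9](Cl)([CH:7]=[CH:3]2)[O:2]1`?

As drawn, from left to right, this step is a hetero-Diels-Alder reaction of a diene with a heterodienophile.

Chlorine sits on C9, one end of the diene `Cl[C:9]1=[CH:7][CH:3]=[CH:8]C1`, and a single hydrogen sits on C8, the other end. An unlabelled methylene carbon lies next to both ends and closes a five-membered carbon ring. C7 and C3 are the two inner carbons of the diene, each with one hydrogen. The heterodienophile `[O:2]=[CH:1]C(F)(F)F` is trifluoroacetaldehyde: C1 carries one hydrogen and the trifluoromethyl group, and it is doubly bonded to O2.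

The product `FC(F)(F)[C@@H:1]1[O:2][C@:9]2(Cl)[CH:7]=[CH:3][C@H:8]1C2` is a single bicyclic molecule. Two bonds form: C8-C1 and C9-O2. No pair of atoms bonded on the left stands unbonded on the right. C1-O2 drops to a single bond. C8-C3 and C7-C9 each drop to a single bond, and C3-C7 rises to a double bond. A new ring of six atoms runs through C1, O2, C9, C7, C3 and C8. In the product, C9 carries chlorine and O2 on one carbon, and C1 carries O2, C8, hydrogen and the trifluoromethyl group. The methylene carbon is a one-atom bridge between C8 and C9.

Both levels are run on one set of geometries, from B3LYP-D3(BJ)/def2-SVP; reaction energies are differences between the separate, relaxed molecules of the two sides; all energies are electronic energies in the gas phase. For this step the calculation gives a reaction energy of -17.6 kcal/mol at B3LYP-D3(BJ)/def2-SVP and of -10.3 kcal/mol at B3LYP-D3(BJ)/def2-TZVP; that is a shift of +7.3 kcal/mol. In this class, with 648 steps counted, the shift has a median of +6.6 kcal/mol, eight of ten from +4.2 kcal/mol to +7.8 kcal/mol; this step, one of those counted, lies inside that span. For a further step in this class, the class's rule gives that step's reaction energy at B3LYP-D3(BJ)/def2-TZVP as the one at B3LYP-D3(BJ)/def2-SVP plus 6.6 kcal/mol, give or take 2.4 kcal/mol (how far that span reaches from its median); the margin is on the shift between the two levels alone, not on how accurate either level is. On this step: -17.6 kcal/mol plus 6.6 kcal/mol gives -11.0 kcal/mol; at B3LYP-D3(BJ)/def2-TZVP the calculation gives -10.3 kcal/mol; the difference, 0.7 kcal/mol, is inside the margin. On the same geometries the more reliable ωB97M-V/def2-TZVP gives this step a reaction energy of -20.1 kcal/mol.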